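Bonds to make and break in `C[Si](C)(C)C/[CH:2]=[CH:1]/[C:9](C)=[N+:6]=[N-:7]>>C[Si](C)(C)C[C@H:2]1[CH:1]=[C:9](C)[N:6]=[N:7]1`: C2-N7 is the one new bond, and no bond is drawn as breaking outright. The step drawn here, read from left to right, is a 1,5-electrocyclisation of a vinyldiazo compound to a 3H-pyrazole. The reactant `C[C:9](/[CH:1]=[CH:2]/C[Si](C)(C)C)=[N+:6]=[N-:7]` is an open chain with a diazo group at one end. N7 is the terminal diazo nitrogen and carries a formal negative charge; N6 is the inner nitrogen, carries a formal positive charge and is doubly bonded to C9. C9 also bears a methyl group and is singly bonded to C1. C1 and C2 are the two alkene carbons, drawn trans, each with one hydrogen. C2 also bears a methylene group carrying a trimethylsilyl group. Along the chain, C2-C1 drops to a single bond, C1-C9 rises to a double bond, and C9-N6 drops to a single bond. The product `C[C:9]1=[CH:1][C@H:2](C[Si](C)(C)C)[N:7]=[N:6]1` has a new five-membered ring of C2, C1, C9, N6 and N7, with no formal charges, and C2 is now a saturated stereocentre bonded to N7. Counted from the reactant at its lowest located minimum: electronic energies, gas phase, geometries from B3LYP-D3(BJ)/def2-SVP throughout. At B3LYP/def2-SVP this step's barrier is 24.8 kcal/mol, at B3LYP-D3(BJ)/def2-SVP 23.0 kcal/mol: a move by -1.8 kcal/mol. Computed alike, 99 steps of its class show a median move of -0.3 kcal/mol; between -0.7 kcal/mol and 0.0 kcal/mol fall eight of ten moves: this step lies under the lower end of that span. A small median move, -0.3 kcal/mol: the allowance is what to mind; the class's median added to the barrier at B3LYP/def2-SVP estimates the barrier at B3LYP-D3(BJ)/def2-SVP for a next step computed alike, 0.4 kcal/mol being the allowance: among the steps counted the allowance covered eight of ten or more. Taken as it is, this step's barrier at B3LYP/def2-SVP misses the one at B3LYP-D3(BJ)/def2-SVP by 1.8 kcal/mol; the class's median added gives a sum of 24.5 kcal/mol, 1.5 kcal/mol away: outside the allowance. This step does not belong to the 99 steps counted.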